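`FC(F)(F)c1cccc([S@H+:1][SiH2-:3])c1>>FC(F)(F)c1cccc([S:1][SiH3:3])c1`

`CC(C)(C)c1cccc([S@H+:1][SiH2-:3])c1>>CC(C)(C)c1cccc([S:1][SiH3:3])c1`

The two reactions shown share their class: either one, taken from left to right as drawn, is a shift of a hydrogen from sulfur to silicon in the Lewis adduct of a silylene with a single thiol molecule, the second half of the insertion into the S-H bond, computed in the gas phase.

The same core sits in both reactions: a benzene ring with a sulfur atom, S1, on one carbon, a silicon atom, Si3, bonded to S1, and a hydrogen, H1, which is the atom to keep your eye on. On the left-hand side of the trifluoromethyl member and of the tert-butyl member alike stands a single molecule with two opposite formal charges: S1 is positive and carries H1, while Si3 is negative and carries two hydrogens of its own. The right-hand side is again a single molecule, with no charges drawn: S1 has no hydrogen left, and Si3 carries three hydrogens, the former H1 among them. In both members, Si3-H1 forms and S1-H1 breaks. What separates the two reactions is one group on the ring, a trifluoromethyl group in one member and a tert-butyl group in the other. That group stands meta to S1 on both sides of the arrow. One ring carbon lies between the carbon that bears the group and the carbon that bears S1. The group therefore sits further off from the atoms whose bonds change, on neither of them and next to neither.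

Only the kind of energy changes; level and medium stay B3LYP-D3(BJ)/def2-SVP and the gas phase; structures are not part of the comparison: reactants and products are those of B3LYP-D3(BJ)/def2-SVP, and so are the harmonic frequencies; which member has the lower, that is the more negative, reaction energy is said only for differences above 1.0 kcal/mol; both reaction energies are defined alike: the difference between the reactant and the product, each at its lowest located minimum, with the left-hand side subtracted; the conditions behind a free energy are an ideal gas at 1 atm for each molecule, and 298.15 K.

The trifluoromethyl member has a reaction energy of -47.5 kcal/mol in electronic energy, the tert-butyl member one of -45.9 kcal/mol; the two differ by 1.6 kcal/mol, with the trifluoromethyl member the lower.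

For the reaction energy in free energy the calculation returns -46.5 kcal/mol for the trifluoromethyl member and -45.0 kcal/mol for the tert-butyl member; the difference comes to 1.5 kcal/mol, and the lower value belongs to the trifluoromethyl member.

Subtracting the trifluoromethyl member's reaction energy from the tert-butyl member's gives the energy of a formal exchange: the tert-butyl member's reaction forwards, the trifluoromethyl member's backwards.

From electronic energy to free energy, +1.0 kcal/mol is the shift of the trifluoromethyl member's reaction energy and +0.9 kcal/mol that of the tert-butyl member's; the difference reads +1.6 kcal/mol in electronic energy and +1.5 kcal/mol in free energy and so changes by 0.1 kcal/mol.

In this class, where 123 pairs of 117 reactions are counted, the median sizes are 1.2 kcal/mol for the shift of a reaction energy and 0.6 kcal/mol for the change of a difference; in eight pairs out of ten the change stays at 1.3 kcal/mol or less; a lower member is named in electronic energy in 60 pairs; in free energy that member stays lower in 30, gives way in none, and the call is too close in 30; the pairs counted for the class include this pair.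

In the case of one more pair from this class, no correction is applied: the difference in electronic energy is taken over in free energy, and eight times out of ten that misses by 1.3 kcal/mol or less; in 30 of the 60 ranked pairs the lower member stays the same; one reaction energy alone shifts by 1.2 kcal/mol in the median, at least double the 0.6 kcal/mol of a difference; the accuracy of the harmonic treatment is not what these counts test.

This pair: a change of 0.1 kcal/mol in the difference, within the 1.3 kcal/mol that covers eight pairs in ten; the ranking is the same both times: the trifluoromethyl member lies lower in electronic energy and in free energy.

How often such an estimate holds was counted on some computed cases of the class; for further cases it may hold less often.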